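Take this step, class: `COC(=O)c1cccc[c:1]1[O:5][C:2](SC)=[S:4]>>COC(=O)c1cccc[c:1]1[S:4][C:2](SC)=[O:5]`. C1-S4 has to form, and C1-O5 has to break. C1 is the ring carbon beside the one that carries the ester group. On the left it holds O5, on the right it holds S4. O5-C2 rises to a double bond, and C2-S4 drops to a single bond. C2 keeps its methylthio group on both sides. The step drawn here, read from left to right, is a 1,3 shift of an aryl group from oxygen to sulfur in O-aryl thiono compounds.

How high is the barrier of this step? And which barrier do you mean, when one saddle point can be quoted as several numbers? What becomes of that number when you change the kind of energy, the level or the medium?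

Let us fix a convention: unless the sentence names something else, read every energy as electronic energy at ωB97M-V/def2-TZVP on geometries from B3LYP-D3(BJ)/def2-SVP in the gas phase and every barrier as measured from the reactant at its lowest located minimum. Our starting number is a 39.8 kcal/mol barrier above the reactant at its lowest located minimum, in electronic energy at ωB97M-V/def2-TZVP//B3LYP-D3(BJ)/def2-SVP in the gas phase.

What is the next rung on the ladder of energies? The vibrations enter, and you arrive at a 38.0 kcal/mol barrier above the reactant at its lowest located minimum, in electronic energy with zero-point energy at ωB97M-V/def2-TZVP//B3LYP-D3(BJ)/def2-SVP in the gas phase. And the thermal terms? Next stands a 38.0 kcal/mol barrier above the reactant at its lowest located minimum, in enthalpy at ωB97M-V/def2-TZVP//B3LYP-D3(BJ)/def2-SVP in the gas phase.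

Now for the free energy. The free energy of activation is the difference in Gibbs energy between the saddle point and the reactant, the quantity that enters the rate of the step. The calculation yields a 38.2 kcal/mol barrier above the reactant at its lowest located minimum, in free energy (harmonic, 1 atm) at ωB97M-V/def2-TZVP//B3LYP-D3(BJ)/def2-SVP in the gas phase. Treat the low modes differently and you read a 38.0 kcal/mol barrier above the reactant at its lowest located minimum, in free energy (low modes after Grimme, 1 atm) at ωB97M-V/def2-TZVP//B3LYP-D3(BJ)/def2-SVP in the gas phase. What about the standard state? Change it and you have a 38.2 kcal/mol barrier above the reactant at its lowest located minimum, in free energy (harmonic, 1 M) at ωB97M-V/def2-TZVP//B3LYP-D3(BJ)/def2-SVP in the gas phase, and with the low modes treated as before, a 38.0 kcal/mol barrier above the reactant at its lowest located minimum, in free energy (low modes after Grimme, 1 M) at ωB97M-V/def2-TZVP//B3LYP-D3(BJ)/def2-SVP in the gas phase.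

Now keep the geometries and change the method. Keeping the structures of the saddle point and of the minima on both sides as B3LYP-D3(BJ)/def2-SVP gave them, the barrier in electronic energy above the reactant at its lowest located minimum in the gas phase is 39.6 kcal/mol at B3LYP-D3(BJ)/def2-SVP, 42.0 kcal/mol at M06-2X/6-311+G(d,p), 42.1 kcal/mol at M06-2X/def2-TZVP, 36.8 kcal/mol at PBE0-D3(BJ)/def2-TZVP and 39.8 kcal/mol at ωB97M-V/def2-TZVP. Take the shifts one by one. Set against B3LYP-D3(BJ)/def2-SVP, M06-2X/6-311+G(d,p)//B3LYP-D3(BJ)/def2-SVP raises the barrier, counted from the reactant at its lowest located minimum, by 2.4 kcal/mol; both barriers are in electronic energy in the gas phase. Set against B3LYP-D3(BJ)/def2-SVP, M06-2X/def2-TZVP//B3LYP-D3(BJ)/def2-SVP raises the barrier, counted from the reactant at its lowest located minimum, by 2.5 kcal/mol; both barriers are in electronic energy in the gas phase. Set against B3LYP-D3(BJ)/def2-SVP, PBE0-D3(BJ)/def2-TZVP//B3LYP-D3(BJ)/def2-SVP lowers the barrier, counted from the reactant at its lowest located minimum, by 2.8 kcal/mol; both barriers are in electronic energy in the gas phase.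

Last, what does a continuum around the molecule do to the barrier? The barrier, counted from the reactant at its lowest located minimum, moves by 0.9 kcal/mol on the way from the gas phase into a conductor-like polarizable continuum model of acetonitrile, at B3LYP-D3(BJ)/def2-SVP, in electronic energy: the two values count as about the same. With the other model of that solvent, the barrier, counted from the reactant at its lowest located minimum, rises by 1.1 kcal/mol on the way from the gas phase into the SMD (solvation model based on density) continuum model of acetonitrile, at B3LYP-D3(BJ)/def2-SVP, in electronic energy. On to the second solvent: the barrier, counted from the reactant at its lowest located minimum, moves by 0.4 kcal/mol on the way from the gas phase into a conductor-like polarizable continuum model of toluene, at B3LYP-D3(BJ)/def2-SVP, in electronic energy: the two values count as about the same. For its other model, the barrier, counted from the reactant at its lowest located minimum, moves by 0.5 kcal/mol on the way from the gas phase into the SMD (solvation model based on density) continuum model of toluene, at B3LYP-D3(BJ)/def2-SVP, in electronic energy: the two values count as about the same.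

Where does the step lead? The step has a -10.2 kcal/mol reaction energy between the minima at the two ends of the path, in electronic energy at B3LYP-D3(BJ)/def2-SVP in the gas phase. The step also has a -12.2 kcal/mol reaction energy between the minima at the two ends of the path, in electronic energy at ωB97M-V/def2-TZVP//B3LYP-D3(BJ)/def2-SVP in the gas phase.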